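`N#C[C:4]#[N+:9][O-:3].O=C[C:8](Br)=[CH2:7]>>N#C[C:4]1=[N:9][O:3][CH2:7][C@@:8]1(Br)C=O`

`Br[C:4]#[N+:9][O-:3].O=C[C:8](Br)=[CH2:7]>>O=C[C@@:8]1(Br)[C:4](Br)=[N:9][O:3][CH2:7]1`

The two reactions drawn here belong to one class: read from left to right, each is a 1,3-dipolar cycloaddition of a nitrile oxide to an alkene.

The single change between the two structures is the group on C4: a cyano group in the cyano member, a bromine atom in the bromo member. In each member the nitrile oxide is a three-atom chain of C4, N9 and O3, with a formal positive charge on N9 and a formal negative charge on O3. The alkene partner is the same molecule in both members: its methylene carbon C7 is double-bonded to C8, and C8 carries a bromine atom and an aldehyde group. Two bonds form, C4-C8 and O3-C7, and no bond breaks as drawn. C4-N9 drops to a double bond, and C8-C7 drops to a single bond. The varied group sits on a reacting atom: C4 is one end of the new bond C4-C8. The bromine atom and the aldehyde group common to both members sit on C8, the other end of that bond. Each product is a five-membered ring of C4, N9, O3, C7 and C8. Its C4 still bears the varied group outside the ring, and its C8 is a stereocentre.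

Either member's barrier starts from the separated molecules; the barriers are given in electronic energy, in the gas phase; both levels use one set of geometries, optimised at B3LYP-D3(BJ)/def2-SVP; gaps of 1.0 kcal/mol or less are left uncalled. The cyano member's barrier stands at 11.9 kcal/mol and the bromo member's at 6.0 kcal/mol at B3LYP-D3(BJ)/def2-SVP: the two lie 5.9 kcal/mol apart, and the bromo member has the lower barrier. At B3LYP-D3(BJ)/def2-TZVP the calculation gives 14.3 kcal/mol for the cyano member and 8.5 kcal/mol for the bromo member: the bromo member has the lower barrier, by 5.8 kcal/mol. Set against B3LYP-D3(BJ)/def2-SVP, B3LYP-D3(BJ)/def2-TZVP moves the cyano member's barrier by +2.4 kcal/mol and the bromo member's by +2.5 kcal/mol; with its sign, as the bromo member's barrier less the cyano member's, the gap reads -5.9 kcal/mol and then -5.8 kcal/mol: a move of 0.1 kcal/mol. Over 781 counted pairs, made of 884 reactions of this class, 2.8 kcal/mol is the median size of a barrier's move and 0.3 kcal/mol that of a gap's; eight of ten gaps move by 0.7 kcal/mol or less; 445 of the pairs have a gap that is called at B3LYP-D3(BJ)/def2-SVP: at B3LYP-D3(BJ)/def2-TZVP the order is kept in 378 of these, turned round in none and too close to call in 67; the count takes in this pair too. When a further pair of the class is taken up, the gap at B3LYP-D3(BJ)/def2-TZVP is estimated as the gap at B3LYP-D3(BJ)/def2-SVP, plus or minus 0.7 kcal/mol in eight cases of ten; a single barrier is another matter: its median move, 2.8 kcal/mol, is at least twice the gap's, 0.3 kcal/mol; none of these numbers says how accurate either level is. The gap of this pair moves by 0.1 kcal/mol, which lies within the 0.7 kcal/mol that covers eight cases of ten; and the order stands: the lower barrier is the bromo member's at B3LYP-D3(BJ)/def2-SVP and at B3LYP-D3(BJ)/def2-TZVP.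

How often such an estimate holds was counted on some computed cases of the class; for further cases it may hold less often.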